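The forecaster saw only the drawn structures, the list of bonds that change and the setting of the calculation. It saw no energy, no length and no bond order. The reactants are ethylene, `[CH2:4]=[CH2:5]`, and the amino ether `C[O:9][C:1](C)(C)[NH2:6]`. In the second reactant, C1 carries two methyl groups, the methoxy oxygen O9 and the amine nitrogen N6, and H6 sits on N6. The products are the imine `C[C:1](C)=[NH:6]` and the ether `C[O:9][CH2:5][CH3:4]`. Between the two sides, C4-H6 forms and C5-O9 forms, while H6-N6 breaks and O9-C1 breaks. C1-N6 rises to a double bond, and C5-C4 drops to a single bond. The reacting atoms C1, N6, H6, C4, C5 and O9 form a ring of six atoms at the transition state.

The forecaster reasoned that an alkene without any helping substituent would take up neither the oxygen nor the amine hydrogen readily, so that the barrier should be high. It thought that the lone pair on N6 and the two methyl groups on C1 would support positive character at C1, and that this should take something off the barrier of related transfers to ethylene. The forecaster argued from the same support that O9-C1 could stretch heavily at the saddle point, and it expected C5-O9 to be rather long there as well. For the position, the forecaster judged that the bonds made and lost should roughly balance. It concluded that a reaction energy close to zero beside a high barrier should place the transition state centrally.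

Bond orders (Wiberg, IAO basis) and IAO charges are ours, at B3LYP-D3(BJ)/def2-SVP on the geometries of the RGD1 data set. The saddle point and the energies are that set's own: electronic energies at B3LYP-D3/TZVP in the gas phase, each side as the set optimised it, each molecule on its own. The set assigned the saddle point to this reaction with a trained classifier, and it reports no path followed from it at a DFT level.

The geometry of the saddle point comes before the energies. For the new bond from oxygen to ethylene, the optimised structure has C5-O9 measuring 1.90 Å at the transition state. The forecast of 2.05 Å for C5-O9 came out 0.15 Å too long, which counts as a hit. The bond that releases the same oxygen from C1 appears as O9-C1 measuring 2.35 Å. On this second distance, the forecast of 2.15 Å for O9-C1 came out 0.20 Å too short. The hydrogen sits between nitrogen and carbon, with H6-N6 measuring 1.15 Å and C4-H6 measuring 1.63 Å.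

The bond orders say how far each bond has changed. At oxygen, O9-C1 stands at 82% of its change in bond order, and C5-O9 stands at 50% of its change in bond order. At hydrogen, H6-N6 stands at 34% of its change in bond order, and C4-H6 stands at 28% of its change in bond order. The two bonds that only change their order show C1-N6 with a bond order of 1.60 and C5-C4 with a bond order of 1.42. Over the whole ring, on average the four forming and breaking bonds stand at 48% of their change in bond order, and the spread among the bonds is expressed by a synchronicity of 0.75 at the transition state. As to where the saddle point lies between the two sides, the blind forecast that the transition state would be central holds: this is a central transition state.

The energies remain. The balance between the two sides is a -5.8 kcal/mol reaction energy. At this level, with each molecule on its own, the reaction lies further downhill than the forecaster expected. The back reaction faces a reverse barrier of 56.3 kcal/mol above the separate products. In the forward direction the calculation gives a barrier of 50.5 kcal/mol above the separate reactants. Here the blind forecast of 57.0 kcal/mol for the barrier came out 6.5 kcal/mol too high. A second calculation, at the more reliable ωB97M-V/def2-TZVP//B3LYP-D3(BJ)/def2-SVP and with each molecule at its lowest located minimum, gives this step a forward barrier of 57.9 kcal/mol.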